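`COC(=O)[C@H]1[C@@H](C(F)(F)F)[C@H:2]2[CH:4]=[CH:3][C@@H:8]1[C:5](=O)[O:7]2`

A: On the left, C2 carries the bridging oxygen O7 and C8 carries the carbonyl carbon C5. The ring carbon next to C8 bears the ester group, and the ring carbon next to C2 bears the trifluoromethyl group. C3 and C4 hold the double bond that links C2 to C8.

B: So both groups sit one carbon away from the reacting atoms. How does the step run as drawn?

A: The step runs `COC(=O)[C@H]1[C@@H](C(F)(F)F)[C@H:2]2[CH:4]=[CH:3][C@@H:8]1[C:5](=O)[O:7]2>>O=[C:5]=[O:7].COC(=O)[C@H]1[C@@H](C(F)(F)F)[CH:2]=[CH:4][CH:3]=[CH:8]1`. As drawn, from left to right, this step is a retro-Diels-Alder loss of carbon dioxide from the bicyclic adduct of a 2-pyrone and an alkene.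

B: Which bonds change?

A: C8-C5 breaks and C2-O7 breaks. C3-C4 drops to a single bond. C4-C2 rises to a double bond, and so does C8-C3. O7-C5 rises to a double bond too, and the bridge leaves as carbon dioxide. The ester and trifluoromethyl carbons stay in the ring on the right.

B: What did the blind forecaster make of these structures?

A: The forecaster expected a symmetry-allowed path through a cyclic transition state, with the ester and trifluoromethyl groups having only a slight effect on the barrier. It reasoned that the stable carbon dioxide and the conjugation of the new diene should make the reaction clearly exothermic in electronic energy.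

B: Then how high is the climb?

A: Energies are given in electronic energy at ωB97M-V/def2-TZVP//B3LYP-D3(BJ)/def2-SVP in the gas phase, unless something else is named, and a barrier is counted from the reactant at its lowest located minimum. For this saddle point the calculation has a 39.8 kcal/mol barrier in electronic energy above the reactant at its lowest located minimum at ωB97M-V/def2-TZVP//B3LYP-D3(BJ)/def2-SVP in the gas phase. The blind forecast of 32.0 kcal/mol for the barrier in electronic energy above the reactant at its lowest located minimum at ωB97M-V/def2-TZVP//B3LYP-D3(BJ)/def2-SVP in the gas phase came out 7.8 kcal/mol too low.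

B: Does the path offer another starting point for the count?

A: It does, at its reactant end, and from there the saddle point has a 39.8 kcal/mol barrier in electronic energy above the minimum at the reactant end of the path at ωB97M-V/def2-TZVP//B3LYP-D3(BJ)/def2-SVP in the gas phase.

B: What do other levels give on the same geometries?

A: The barrier in electronic energy above the reactant at its lowest located minimum in the gas phase, always with the saddle point and the minima on both sides as optimised at B3LYP-D3(BJ)/def2-SVP, comes to 32.9 kcal/mol at B3LYP-D3(BJ)/def2-SVP, 40.7 kcal/mol at M06-2X/def2-TZVP, 38.2 kcal/mol at PBE0-D3(BJ)/def2-SVP, 37.6 kcal/mol at ωB97X-D/def2-TZVP and 39.8 kcal/mol at ωB97M-V/def2-TZVP.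

B: And each one set against the level of the geometry?

A: Set against B3LYP-D3(BJ)/def2-SVP, M06-2X/def2-TZVP//B3LYP-D3(BJ)/def2-SVP raises the barrier, counted from the reactant at its lowest located minimum, by 7.8 kcal/mol, both in electronic energy in the gas phase. In the same way, set against B3LYP-D3(BJ)/def2-SVP, PBE0-D3(BJ)/def2-SVP//B3LYP-D3(BJ)/def2-SVP raises the barrier, counted from the reactant at its lowest located minimum, by 5.3 kcal/mol, both in electronic energy in the gas phase. Likewise, set against B3LYP-D3(BJ)/def2-SVP, ωB97X-D/def2-TZVP//B3LYP-D3(BJ)/def2-SVP raises the barrier, counted from the reactant at its lowest located minimum, by 4.7 kcal/mol, both in electronic energy in the gas phase.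

B: Where does the step lead?

A: The path ends with a reaction energy in electronic energy between the minima at the two ends of the path at ωB97M-V/def2-TZVP//B3LYP-D3(BJ)/def2-SVP in the gas phase that comes to -6.5 kcal/mol. The geometry's own level shows a reaction energy in electronic energy between the minima at the two ends of the path at B3LYP-D3(BJ)/def2-SVP in the gas phase that comes to -9.1 kcal/mol. The separated species show a reaction energy in electronic energy between the separate, relaxed molecules of the two sides at ωB97M-V/def2-TZVP//B3LYP-D3(BJ)/def2-SVP in the gas phase that comes to -3.1 kcal/mol. The blind forecast of -18.0 kcal/mol for the reaction energy in electronic energy between the separate, relaxed molecules of the two sides at ωB97M-V/def2-TZVP//B3LYP-D3(BJ)/def2-SVP in the gas phase came out 14.9 kcal/mol too low.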